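Which groups sit on the reacting atoms in `CC(=O)[CH:6]=[N+:4]=[N-:9].CC[C:5](C)=[S:3]>>CC[C@:5]1(C)[N:9]=[N:4][C@@H:6](C(C)=O)[S:3]1`?

In the diazo ketone `CC(=O)[CH:6]=[N+:4]=[N-:9]`, C6 bears one hydrogen and an acetyl group, whose carbonyl carbon is bonded directly to C6. C6 is double-bonded to N4, the central nitrogen with the formal positive charge, and N4 is double-bonded to N9, the terminal nitrogen with the formal negative charge. In the thioketone `CC[C:5](C)=[S:3]`, C5 carries a methyl group and an ethyl group and is double-bonded to S3.

What kind of step joins these two molecules?

The step drawn here, read from left to right, is a 1,3-dipolar cycloaddition of a diazo compound to a thiocarbonyl group.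

Which bonds change, and between which atoms?

C6-S3 forms, joining the diazo carbon to the sulfur. N9-C5 forms, joining the terminal nitrogen to the thiocarbonyl carbon. C6-N4 drops to a single bond. S3-C5 drops to a single bond.

What is new in the product?

The product `CC[C@:5]1(C)[N:9]=[N:4][C@@H:6](C(C)=O)[S:3]1` is a five-membered ring holding one sulfur and two nitrogens, and its atoms carry no formal charge. C5 is now a ring carbon bearing the methyl and ethyl groups, and C6 is a ring carbon bearing the hydrogen and the acetyl group. Each of the two is drawn as a stereocentre.

In this class two molecules meet at the saddle point; its barriers here are measured from the separated molecules, at B3LYP-D3(BJ)/def2-SVP, on that level's own geometries and harmonic frequencies, each gas ideal at 1 atm, 298.15 K. Zero-point energy, thermal enthalpy and entropy all change on the way up; the first two changes, and minus the temperature times the third, make the electronic barrier a free energy of activation. The electronic barrier of this step, 5.7 kcal/mol, becomes 21.2 kcal/mol in free energy: the correction amounts to +15.5 kcal/mol. By itself the entropy term is +14.7 kcal/mol: two molecules that moved freely are one unit at the saddle point, and that motion is now vibration. Over 44 counted steps of the class: a median correction of +14.4 kcal/mol, +13.7 kcal/mol to +14.9 kcal/mol for four in five; this step's correction lies over that range. With only the electronic barrier of a further step in hand: add 14.4 kcal/mol, keep 0.7 kcal/mol as margin; at least four of five counted steps lay inside. On this step the rule predicts 20.1 kcal/mol, the calculation finds 21.2 kcal/mol, 1.1 kcal/mol away, outside the margin.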